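How close can a forecast made from the drawn structures alone come to the transition state of this step?

Let us start with what the forecaster had. It saw no number of the calculation; it had only the structures, the bonds that change, the level, the medium and the question. Here is what those structures hold. The step drawn here, read from left to right, is an oxidation of a sulfide or thiophene at sulfur by a peracid. Partner A is `C[S:9]C1CC1`, which bears S9, and partner B is `C[C:3](=[O:7])[O:8][OH:4]`, which bears C3, O4, H4, O7 and O8. Partner A has S9 bonded to a methyl group and to a three-membered ring. Partner B runs from a methyl group through C3, which carries O7 as a double-bonded oxygen, to O8, then O4, then H4. In the drawn change, S9-O4 and H4-O7 form, while O4-H4 and O4-O8 break.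

The forecaster pictured the lone pair of S9 attacking O4 along the axis of the weak O4-O8 bond. The forecaster reasoned that a very weak oxygen-oxygen bond would be traded for a strong sulfur-oxygen bond, so the step should release a great deal of energy. It concluded that the transition state should come early. An early transition state should leave O4-O8 stretched only modestly and the new contact at S9 still long. The forecaster expected H4 to have a short way to travel to O7 and to stay mostly on O4 at the saddle point. The forecaster inferred a barrier above the encounter complex from the softness of the sulfide and the activation of the peracid.

Now let us walk through the calculation, starting with the oxygen-oxygen link. The optimised structures have an O4-O8 distance of 1.43 Å at the reactant end of the path and an O4-O8 distance of 1.81 Å at the transition state. The forecast of 1.83 Å for O4-O8 came out 0.02 Å too long, which counts as a hit.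

The proton comes next. In the calculation it sits with an O4-H4 distance of 1.00 Å and an H4-O7 distance of 1.69 Å. The forecast of 1.50 Å for H4-O7 came out 0.19 Å too short.

The new contact at sulfur shows an S9-O4 distance of 2.19 Å and an S9-O4 distance of 1.53 Å at the product end of the path.

How far has each bond come? By bond order is meant the Wiberg bond order in the IAO basis, by charge the IAO charge, at B3LYP-D3(BJ)/def2-SVP. The transition state carries a bond order of 0.42 for S9-O4 at the transition state, a bond order of 0.53 for O4-O8 and a bond order of 0.73 for O4-H4. Around C3 it carries a bond order of 1.31 for O8-C3 and a bond order of 1.59 for C3-O7. S9-O4 has made 36% of its change in bond order, and O4-O8 has made 46% of its change in bond order. On the proton's side, H4-O7 has made 13% of its change in bond order, and O4-H4 has made 3% of its change in bond order. On average the four forming and breaking bonds stand at 24% of their change in bond order. The blind forecast that the transition state would be early holds: the transition state is early.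

Next comes the course of the bond changes. Along the path the bonds change in one stage, and along the path H4-O7 and O4-H4 change together. Along the path O4-O8 changes before O4-H4, and along the path S9-O4 changes before O4-H4.

What about charge across the two partners? Partner A has given up 0.41 e of charge at the transition state, and partner B has taken up 0.41 e of charge at the transition state. On partner A the calculation has S9 with a charge of 0.13 e at the reactant end of the path and S9 with a charge of 0.41 e at the transition state. Among the orbitals of the two partners, the gap from the HOMO of partner B to the LUMO of partner A at B3LYP-D3(BJ)/def2-SVP, 9.0 eV, is larger than the gap from the HOMO of partner A to the LUMO of partner B at B3LYP-D3(BJ)/def2-SVP, 5.5 eV.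

That leaves the energy. Unless something else is named, an energy here is an electronic energy at ωB97X-D/def2-SVP on geometries from B3LYP-D3(BJ)/def2-SVP in the gas phase, and a barrier is counted from the complex of the two partners. For the whole step the calculation reports a -43.1 kcal/mol reaction energy in electronic energy between the minima at the two ends of the path at ωB97X-D/def2-SVP//B3LYP-D3(BJ)/def2-SVP in the gas phase. As for the climb itself, with the saddle point and the minima on both sides kept as optimised at B3LYP-D3(BJ)/def2-SVP, the barrier in electronic energy above the complex of the two partners in the gas phase comes to 11.9 kcal/mol at B3LYP-D3(BJ)/def2-SVP, 9.6 kcal/mol at B3LYP-D3(BJ)/def2-TZVP, 21.5 kcal/mol at M06-2X/6-311+G(d,p), 22.6 kcal/mol at M06-2X/def2-TZVP and 20.8 kcal/mol at ωB97X-D/def2-SVP. The blind forecast of 12.0 kcal/mol for the barrier in electronic energy above the complex of the two partners at ωB97X-D/def2-SVP//B3LYP-D3(BJ)/def2-SVP in the gas phase came out 8.8 kcal/mol too low. The def2-SVP basis is too small for the bonds of oxidised sulfur. With the geometries unchanged, a better level, ωB97M-V/def2-TZVP, gives this step a reaction energy of -53.3 kcal/mol. M06-2X/def2-TZVP puts the barriers of this class too high, and here B3LYP-D3(BJ)/def2-SVP happens to be the better guide: in the gas phase it gives this step an electronic barrier of 11.9 kcal/mol above the complex of the two partners.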